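`O=[N+]([O-])/[CH:9]=[CH:6]/[CH:1]=[CH2:7].O=C1OC(=O)[CH:2]=[CH:4]1`

The question is which bonds change between the two sides of this step, and how large the correction between its two reaction energies is, for this step and for a further one. The ring of atoms in which the bonds change is C7, C1, C6, C9, C2 and C4, in the reaction `O=[N+]([O-])/[CH:9]=[CH:6]/[CH:1]=[CH2:7].O=C1OC(=O)[CH:2]=[CH:4]1>>O=C1OC(=O)[C@@H:2]2[C@@H:9]([N+](=O)[O-])[CH:6]=[CH:1][CH2:7][C@H:4]12`. The step drawn here, read from left to right, is a Diels-Alder reaction. On the left stand two molecules. The first, `[CH2:7]=[CH:1]/[CH:6]=[CH:9]/[N+](=O)[O-]`, is an open chain of four carbons in the sequence C7, C1, C6, C9, with double bonds at C7-C1 and C6-C9. C7 is a methylene end, and C9 bears a nitro group, drawn trans to C1 across the C6-C9 double bond. The second, `O=C1[CH:4]=[CH:2]C(=O)O1`, is maleic anhydride, a five-membered ring with a double bond at C4-C2, and each of C2 and C4 carries one carbonyl group of that ring. On the right stands one molecule, `O=C1OC(=O)[C@H:4]2[CH2:7][CH:1]=[CH:6][C@H:9]([N+](=O)[O-])[C@@H:2]12`, in which a new six-membered carbon ring is fused to the anhydride ring at C2 and C4. Two bonds form: C7-C4 and C9-C2. C7-C1, C6-C9 and C4-C2 each drop to a single bond, and C1-C6 rises to a double bond. The nitro group stands on a carbon of the new ring, and C2, C4 and C9 are drawn as stereocentres with defined configuration. The two reaction energies told here are taken between the separate, relaxed molecules of the two sides, as the product side's energy less the reactant side's; geometries, harmonic frequencies and energies are all computed at B3LYP-D3(BJ)/def2-SVP in the gas phase; throughout this class two molecules become one. The electronic reaction energy of this step, -45.7 kcal/mol, becomes -40.6 kcal/mol with zero-point energy: the correction amounts to +5.1 kcal/mol. Every vibration keeps some energy even at absolute zero, its zero-point energy; one molecule made from two has more vibrations than the two had together. Taking every class together, over 22,029 computed steps in which two molecules become one, none larger than 28 non-hydrogen atoms, the correction has a median of +4.5 kcal/mol, and four in five lie between +3.4 kcal/mol and +5.6 kcal/mol; a step of an unknown class can go by this: add 4.5 kcal/mol to its electronic reaction energy, give or take 1.1 kcal/mol. That margin comes from the classes counted, most of them cycloadditions, and holds less often outside them. Narrowed to this class (4,083 counted steps) the median correction is +5.1 kcal/mol and four in five fall between +3.6 kcal/mol and +5.6 kcal/mol; this step lies inside that range. The reaction energy with zero-point energy of a further step of this class is estimated by its electronic reaction energy plus 5.1 kcal/mol, the margin being 1.5 kcal/mol (how far that range reaches from its median); such a margin covers the correction alone and says nothing of how accurate either reaction energy is. Worked on this step, the rule by the count of molecules gives -41.2 kcal/mol; computed: -40.6 kcal/mol; 0.6 kcal/mol apart, inside the count's margin of 1.1 kcal/mol. The class's rule on this step: -45.7 kcal/mol plus 5.1 kcal/mol gives -40.6 kcal/mol, which is the computed value to the tenth; on this step the class's rule is the closer of the two.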